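`N[CH:9](O)[C:8](O)(C[CH:3]=[O:1])[OH:7]`

Notes to self: the groups on and next to the reacting atoms come straight off the drawing, with an aldehyde group at C3, two hydroxyl groups at C8, and an amino group on C9, the carbon bonded to C8: `N[CH:9](O)[C:8](O)(C[CH:3]=[O:1])[OH:7]>>N[CH:9](O)[CH:3](C[C:8](O)=[O:7])[OH:1]`. In this step a carbon-carbon bond forms, a hydrogen-oxygen bond forms, a carbon-carbon bond breaks, a hydrogen-oxygen bond breaks, a carbon-oxygen single bond becomes a double bond and a carbon-oxygen double bond becomes a single bond; the steps of its class, steps that start from one molecule, taken from two public data sets and computed anew, all share this pattern of bonds between the same elements. Membership goes by the changing bonds and by which of them share an atom, not by what else the molecule bears; the largest member has 10 non-hydrogen atoms.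

The reactant is an open chain, and C8 is a geminal diol carbon. O7 is one of its two hydroxyl oxygens and carries H7. A methylene group joins C8 to C3. C9 also bears a hydroxyl group and a hydrogen, and C3 bears a hydrogen beside its double bond to O1.

Now the changes. C9-C8 breaks and C9-C3 forms, which moves C9 from C8 onto the aldehyde carbon. O7-H7 breaks and O1-H7 forms, which hands H7 across to the aldehyde oxygen. C8-O7 rises to a double bond, and C3-O1 drops to a single bond. At the saddle point, C9, C3, O1, H7, O7 and C8 form a ring of six atoms. What is new in the product: C8 is now a carboxylic acid carbon, and C3 is an alcohol carbon bearing C9.

Both barriers are electronic energies in the gas phase, counted from the minimum at the reactant end of the path, on geometries from B3LYP-D3(BJ)/def2-SVP. At M06-2X/def2-TZVP this step's barrier is 65.3 kcal/mol, at ωB97M-V/def2-TZVP 64.9 kcal/mol: a move by -0.4 kcal/mol. The class's own record, 178 steps computed alike: a median move of +0.4 kcal/mol, eight of ten from -0.5 kcal/mol to +2.2 kcal/mol: this step lies inside that span. In the median the class hardly moves, by +0.4 kcal/mol: what matters is the allowance; for a next step of this class computed alike, add the class's median to its barrier at M06-2X/def2-TZVP and allow 1.8 kcal/mol either way for the barrier at ωB97M-V/def2-TZVP: eight of ten or more of the counted steps lay inside. Left as it stands, this step's 65.3 kcal/mol at M06-2X/def2-TZVP lies 0.4 kcal/mol from its barrier at ωB97M-V/def2-TZVP; the sum with the median, 65.7 kcal/mol, is 0.8 kcal/mol off, within the allowance; for this one step adding the median widens the miss. This step is one of the 178 steps counted.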